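What bonds change in the step `CC[CH2:2][C:8]1([S@@:6](C)=[O:1])CCC1>>CC[CH:2]=[C:8]1CCC1.C[S:6][OH:1]`, and how high is its barrier? H2-O1 has to form, and H2-C2 and C8-S6 have to break. The step drawn here, read from left to right, is a sulfoxide syn elimination. The reactant `CC[CH2:2][C:8]1([S@@:6](C)=[O:1])CCC1` is a cyclobutane whose ring carbon C8 carries two substituents: the sulfur S6 and a propyl chain attached through C2. S6 bears a methyl group and O1, which is drawn with a double bond to sulfur, and S6 is a stereocentre as drawn. C2 is the methylene carbon of the chain; it carries H2, a second hydrogen and an ethyl group. C8 is quaternary and has no hydrogen of its own. The two atoms lost, H2 from C2 and S6 from C8, stand on neighbouring carbons and end up in one molecule. C2-C8 rises to a double bond in the alkene `CC[CH:2]=[C:8]1CCC1`, exocyclic to the four-membered ring, and C2 now bears one hydrogen beside the ethyl group. The other product, `C[S:6][OH:1]`, is methanesulfenic acid, in which O1 bears the former H2 and a single bond to S6.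

Geometries from B3LYP-D3(BJ)/def2-SVP; on them electronic energies in the gas phase, barriers from the reactant at its lowest located minimum. The barrier of this step: 37.5 kcal/mol at M06-2X/def2-TZVP; 38.6 kcal/mol at ωB97M-V/def2-TZVP; the move, +1.1 kcal/mol. The median move among 121 steps of its class computed alike is +1.5 kcal/mol; eight of ten moves range from +1.0 kcal/mol to +1.8 kcal/mol: this step lies inside that span. What carries over to a next step computed alike is the barrier at M06-2X/def2-TZVP plus the class's median, with an allowance of 0.5 kcal/mol, as an estimate of the barrier at ωB97M-V/def2-TZVP: in eight of ten cases or more a counted step stayed within the allowance. Left as they are, this step's two barriers are 1.1 kcal/mol apart; after the median is added the sum, 39.0 kcal/mol, stands 0.4 kcal/mol away, within the allowance. None of the 121 steps counted is this step.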